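Consider the fragmentation `C[CH:3]([C:4](=[O:5])[NH2:8])[CH3:2]>>[CH4:2].[H]/[N:8]=[C:4]1\[O:5][C@@H:3]1C`, in which the amide `C[CH:3]([CH3:2])[C:4]([NH2:8])=[O:5]` gives methane and the three-membered imino ring compound `[H]/[N:8]=[C:4]1\[O:5][C@@H:3]1C`. The convention for the answer is this: barriers are counted from the minimum at the reactant end of the path; unless something else is named they are given in electronic energy, in the gas phase, at ωB97M-V/def2-TZVP//B3LYP-D3(BJ)/def2-SVP. How high is the barrier, and which of the two new bonds, C2-H8 or C3-O5, has come further at the transition state?

The drawn structures fix the bookkeeping. The methyl carbon C2 leaves C3, and H8 leaves N8. Two bonds break, C2-C3 and N8-H8. Two bonds form: C2-H8 gives methane, and C3-O5 closes the small ring onto the former carbonyl oxygen. The drawn carbonyl group becomes a single carbon-oxygen link, and the amide nitrogen becomes an imine nitrogen. At the transition state the reacting atoms form a ring of six atoms.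

What does the saddle point look like? The optimised structure has lengths of 1.21 Å for C2-H8 and 2.21 Å for C3-O5 and 1.58 Å for N8-H8 and 2.17 Å for C2-C3 at the transition state, and it carries a single imaginary frequency of 875i cm-1. Which motion makes up that mode? In the calculation, of the stretching of the four forming and breaking bonds in the imaginary mode, N8-H8 makes up 54%, while of the stretching of the four forming and breaking bonds in the imaginary mode, C3-O5 makes up 4%.

How far has each new bond come? For the terms used, the charges are IAO charges and the bond orders are of Wiberg's kind, in the IAO basis, at B3LYP-D3(BJ)/def2-SVP. On the methane side, C2-H8 stands at 63% of its change in bond order at the transition state; on the ring side, C3-O5 stands at 21% of its change in bond order. Set side by side, the bond order of C3-O5 at the transition state, 0.23, is smaller than that of C2-H8, 0.60. Does the sequence along the whole path show the same thing? There, along the path C3-O5 lags behind C2-H8, and along the path the bonds change in one stage.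

What does it cost to reach this point? The computed result is a 99.5 kcal/mol barrier in electronic energy above the minimum at the reactant end of the path at ωB97M-V/def2-TZVP//B3LYP-D3(BJ)/def2-SVP in the gas phase.

The answer: a barrier of 99.5 kcal/mol in electronic energy above the minimum at the reactant end of the path at ωB97M-V/def2-TZVP//B3LYP-D3(BJ)/def2-SVP in the gas phase; C2-H8 further along than C3-O5 at the transition state.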